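As drawn, the ylide `C=C(C)[N+:8](N)(N)[CH2-:2]` carries its formal negative charge on the methylene carbon C2 and its formal positive charge on N8. Besides C2, N8 bears two amino groups and an isopropenyl group. The partner is ethane, `C[CH3:3]`, in which C3 bears a methyl group and the hydrogen H3. The products are the neutral amine `C=C(C)[N:8](N)N` and propane, `C[CH2:3][CH3:2]`. Four bonds change between the two sides. C2-H3 forms and C3-C2 forms, while C2-N8 breaks and C3-H3 breaks. The methylene unit thus stands between C3 and H3 in the product.

The forecaster reasoned that C2 is a strongly basic carbanion with nothing to stabilise it by conjugation. It reasoned that the link to N8 is weak and that the two amino groups make the amine a reasonable leaving group. The hydrogen, being light and exposed, was expected to sit roughly between C3 and C2 at the saddle point. The forecaster thought that the distance from C3 to C2 would still be long there, and that it would be imposed by a bent three-centre arrangement. The bond from C2 to H3 should accordingly be further along than the bond from C3 to C2. For the barrier, the forecaster weighed a large driving force against the poor acidity of ethane and the need to stretch the bond to nitrogen. It expected the second and third of these to count heavily.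

The energies are electronic energies at B3LYP-D3/TZVP in the gas phase, each side as the set optimised it, each molecule on its own: the energies and the saddle point come from the RGD1 data set, which assigned the saddle point to this reaction with a trained classifier and reports no path followed from it at a DFT level. Ours are the bond orders (Wiberg, IAO basis) and the IAO charges, at B3LYP-D3(BJ)/def2-SVP on the set's geometries.

The optimised saddle point has lengths of 1.33 Å for C2-H3 and 2.33 Å for C3-C2 and 2.45 Å for C2-N8 and 1.23 Å for C3-H3 at the transition state. On the new bond to hydrogen: the forecast of 1.35 Å for C2-H3 came out 0.02 Å too long, which counts as a hit. For the carbon-carbon contact, the forecast of 2.40 Å for C3-C2 came out 0.07 Å too long, which counts as a hit. How far has each bond come? In bond-order terms, C2-H3 stands at 45% of its change in bond order, and C3-C2 stands at 40% of its change in bond order. The blind forecast that C2-H3 would be further along than C3-C2 at the transition state stays open: the calculation does not settle it. The bond of ethane to hydrogen comes next: C3-H3 stands at 46% of its change in bond order at the transition state. The departure of the amine is a different matter, since C2-N8 stands at 84% of its change in bond order. Set against the forming carbon-carbon bond, at the transition state, C3-C2 is less advanced than C2-N8. As to the position of the saddle point as a whole, on average the four forming and breaking bonds stand at 54% of their change in bond order at the transition state, and this is a central transition state.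

How high is the climb? The calculation finds a barrier of 21.2 kcal/mol above the separate reactants. Regarding that height, the blind forecast of 37.0 kcal/mol for the barrier came out 15.8 kcal/mol too high. The two sides differ by a reaction energy of -70.6 kcal/mol. The way back from amine and propane faces a reverse barrier of 91.8 kcal/mol above the separate products.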